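The reactant of `CC[C:1]1=[CH:3][CH2:2][N:6]=[N:5][C@@H:4]1C>>CC/[C:1]([CH:3]=[CH2:2])=[CH:4]\C.[N:6]#[N:5]` carries an ethyl group on C1 and a methyl group on C4, and C4, which also bears one hydrogen, is a stereocentre. C3 bears one hydrogen, C2 bears two, and neither carbon carries any other group. As drawn, from left to right, this step is a retro-Diels-Alder loss of dinitrogen from a 3,6-dihydropyridazine to a diene. The six-membered ring of the reactant runs from C1 through C3, C2, N6 and N5 to C4 and closes back on C1. As drawn it holds two double bonds, one between C1 and C3 and one between N5 and N6. C2 and C4 are its two saturated carbons, and each is bonded to one nitrogen: C2 to N6 and C4 to N5. The ethyl and methyl groups stand on neighbouring ring atoms, C1 and C4, while N5 and N6 carry no hydrogen and no group. Two bonds break in this step, C2-N6 and C4-N5, and these are the two links between the nitrogen atoms and the carbon atoms. The ring therefore opens on both sides of the nitrogen pair, and N5 and N6 stay bonded to each other as dinitrogen. The N5-N6 bond rises to a triple bond. Among the carbon atoms, the C2-C3 bond rises to a double bond, the C3-C1 bond drops to a single bond, and the C1-C4 bond rises to a double bond. No pair of atoms that is unbonded in the reactant becomes bonded in the products. The carbon product is an open-chain diene: C2 is now a terminal methylene, and C4 is an alkene carbon bearing its hydrogen and methyl group, drawn cis to the ethyl group on C1 across the C1-C4 double bond.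

B3LYP-D3(BJ)/def2-SVP for energies, geometries and harmonic frequencies alike, an ideal gas at 298.15 K and 1 atm; in this class one molecule passes through the saddle point, and barriers count from the reactant at its lowest located minimum. Added here are the changes in zero-point energy and thermal enthalpy and the entropy term, which is minus the temperature times the change in entropy. The barrier goes from 9.4 kcal/mol in electronic energy to 7.4 kcal/mol in free energy: by -2.0 kcal/mol. By itself the entropy term is -0.2 kcal/mol: on one molecule's way to the saddle point, translation and nearly all rotation stay as they were. In the 337 reactions counted for this class the median correction is -1.9 kcal/mol, four in five from -2.3 kcal/mol to -1.3 kcal/mol; here it lies inside that range. Among these reactions a correction of -1.9 kcal/mol brought the electronic barrier to the one in free energy, within a margin of 0.6 kcal/mol, in at least four cases in five. Here: 9.4 kcal/mol less 1.9 kcal/mol leaves 7.5 kcal/mol, against 7.4 kcal/mol computed: 0.1 kcal/mol apart, inside the margin.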